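In `[CH2:6]=[S+:4][O-:2].[CH:3]#[CH:8]>>[CH2:6]1[S:4][O:2][CH:8]=[CH:3]1` the bonds to make are C6-C3 and O2-C8, and no pair of bonded atoms comes apart. As drawn, from left to right, this step is a 1,3-dipolar cycloaddition of a sulfine (a thiocarbonyl oxide) to an alkyne. On the left stands the sulfine `[CH2:6]=[S+:4][O-:2]`: C6 is a methylene carbon, with two hydrogens, double-bonded to S4, and S4 carries a formal plus charge and the oxygen O2, which carries a formal minus charge. Beside it stands ethyne, `[CH:3]#[CH:8]`, whose carbons C3 and C8 are joined by a triple bond and carry one hydrogen each, with no other group. On the right stands one molecule with no formal charges, `[CH:3]1=[CH:8][O:2][S:4][CH2:6]1`, a five-membered ring of C6, S4, O2, C8 and C3, with one sulfur, one oxygen and three carbons. C6-S4 drops to a single bond, and C3-C8 is a double bond in the ring. Both levels are run on one set of geometries, from B3LYP-D3(BJ)/def2-SVP; electronic energies in the gas phase are used throughout; reaction energies are differences between the separate, relaxed molecules of the two sides. From B3LYP-D3(BJ)/def2-SVP to ωB97M-V/def2-TZVP this step's reaction energy goes from -67.2 kcal/mol to -53.2 kcal/mol, a shift of +14.0 kcal/mol. Among the 679 steps counted for this class, the same change of level shifts the reaction energy by +11.6 kcal/mol in the median, by +9.0 kcal/mol to +13.7 kcal/mol in eight of ten; this step, one of those counted, lies over that span. Given a further step of the class, the estimate of the reaction energy at ωB97M-V/def2-TZVP is the value at B3LYP-D3(BJ)/def2-SVP plus 11.6 kcal/mol, with a margin of 2.6 kcal/mol, that span's farthest reach from its median; the margin tells how well the one level can stand in for the other in this class, not how accurate either is. For this step the rule yields -67.2 kcal/mol plus 11.6 kcal/mol, that is -55.6 kcal/mol; at ωB97M-V/def2-TZVP the calculation gives -53.2 kcal/mol; the difference, 2.4 kcal/mol, is inside the margin; since the margin is the span's longer side, a step beyond the end nearer the median can still lie inside it.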